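`c12c(c(OC[CH:7]=[CH2:6])[c:2]c(O)c2[C@@]2(C([C@@H]3[C@H](C=C2O1)ON=C3C)=O)C)C(=O)N`

The bonds at stake are C7-C2 and C6-C7, in the reaction `c12c(c(OC[CH:7]=[CH2:6])[c:2]c(O)c2[C@@]2(C([C@@H]3[C@H](C=C2O1)ON=C3C)=O)C)C(=O)N>>CC1[C@@H]2C([C@@]3(C)c4c([c:2]5[C@@H:7]([CH2:6])COc5c(C(=O)N)c4OC3=C[C@@H]2ON=1)O)=O`. C7-C2 forms, and as drawn no bond breaks. C6-C7 is a double bond in the reactant and falls to a single bond in the product. As drawn, the step is a closure of a five-membered ring by an aryl radical at an allyl group. C2 is the aryl carbon that carries the unpaired electron in the reactant, and its two ring neighbours bear the allyloxy oxygen and a hydroxyl group. A primary amide group stands on the next ring carbon beyond the allyloxy position. C7 is the inner alkene carbon, bonded to the methylene group on the ether oxygen, and C6 is the terminal methylene. In the product C6 carries the unpaired electron, as a methylene end on C7 outside the new ring. How far apart are C7 and C2 at the saddle? How much has C6-C7 changed there? How high is the barrier, and where does the step lie in energy? At the reacting atoms, the calculation yields a C7-C2 distance of 2.45 Å in the transition structure and a C6-C7 distance of 1.33 Å in the transition state. Two reference values for C6-C7 stand beside these: a C6-C7 distance of 1.32 Å at the start of the path and a C6-C7 distance of 1.48 Å in the path's last minimum. The new bond in the finished ring has C7-C2 at 1.52 Å at the product end. For the energies, gas-phase electronic energy is meant, measured from the starting minimum. The origin of both energies and geometries is the neural network potential OrbMol v2. The step carries a 1.3 kcal/mol barrier. Its overall balance is a -38.1 kcal/mol reaction energy, from start to end of the path. The barrier belongs to a single initial conformer. The potential approximates ωB97M-V in def2-TZVPD.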